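Which bonds change in the step `C=[CH:7][OH:3].N/[CH:6]=[CH:1]\O>>C=[CH:7][CH:1](O)[CH:6](N)[OH:3]`, and how high is its barrier? The ring of atoms in which the bonds change at the saddle point has four members: C1, C6, O3 and C7. The steps classed with this one are steps that start from two molecules, taken from a public data set and computed anew; they share one pattern of bonds with it: a carbon-carbon bond forms, a carbon-oxygen bond forms, a carbon-oxygen bond breaks and a carbon-carbon double bond becomes a single bond. Of a structure only the changing bonds, and which of them have an atom in common, decide on membership; 10 non-hydrogen atoms is the largest member's size.

One molecule, `C=[CH:7][OH:3]`, is vinyl alcohol: a methylene end is double-bonded to C7, and C7 carries one hydrogen and the hydroxyl oxygen O3. The partner, `N/[CH:6]=[CH:1]\O`, is an alkene whose two carbons are C1 and C6. C1 carries one hydrogen and a hydroxyl group, C6 carries one hydrogen and an amino group, and these two groups are drawn on the same side of the double bond. Two bonds form and one breaks. C1-C7 forms and joins the two molecules through carbon. C7-O3 breaks, and C6-O3 forms, with O3 keeping its hydrogen. C1-C6 drops to a single bond. The product, `C=[CH:7][CH:1](O)[CH:6](N)[OH:3]`, is an open chain: C1 now bears a vinyl group, whose inner carbon is C7, beside its hydroxyl group, and C6 bears O3 as a hydroxyl group beside its amino group.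

The two barriers are taken from the separated molecules; one level serves throughout, B3LYP-D3(BJ)/def2-SVP, for geometries and harmonic frequencies too; free energies are for ideal gases at 1 atm each, 298.15 K; in this class two molecules meet at the saddle point. To the electronic barrier are added the changes in zero-point energy and thermal enthalpy and the entropy term, which is minus the temperature times the change in entropy. +12.6 kcal/mol: that is the correction of this step, whose barrier is 46.6 kcal/mol in electronic energy and 59.2 kcal/mol in free energy. By itself the entropy term is +13.2 kcal/mol: two molecules that moved freely are one unit at the saddle point, and that motion is now vibration. 170 steps of the class are counted: their median correction is +12.6 kcal/mol, and four of five run from +9.8 kcal/mol to +14.2 kcal/mol; this step's correction lies inside that range. With only the electronic barrier of a further step in hand: add 12.6 kcal/mol, keep 2.8 kcal/mol as margin; at least four of five counted steps lay inside. For this step the sum is 59.2 kcal/mol, the computed barrier 59.2 kcal/mol: a gap of 0.0 kcal/mol, inside the margin.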